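Nothing can be compared until the common ground is fixed, so start there. Both paths leave from one molecule, `CC(=O)O[C@@H]1C(=O)C=C1c1ccccc1`, a four-membered ring with a carbonyl group and a carbon-carbon double bond in it. Which atom is which has to be read off with care, and the labelled form is `CC(=O)O[C@@H:1]1[C:8](=O)[CH:9]=[C:4]1c1ccccc1`. C1 carries the acetoxy group and a hydrogen, C8 is the carbonyl carbon, C9 carries a hydrogen, and C4 carries the phenyl ring.

What must change? C8-C1 breaks, and the ring opens. C8-C9 rises to a double bond, and C4-C1 rises to a double bond, while C9-C4 drops to a single bond. C8 ends up doubly bonded to both C9 and its oxygen.

The list of bonds is the same for both paths. The fork lies in the geometry of the new double bond between C4 and C1, and the two products are the E-alkene, `CC(=O)O/C=C(\C=C=O)c1ccccc1`, and the Z-alkene, `CC(=O)O/C=C(/C=C=O)c1ccccc1`. The E-alkene path is written `CC(=O)O[C@@H:1]1[C:8](=O)[CH:9]=[C:4]1c1ccccc1>>CC(=O)O/[CH:1]=[C:4](/c1ccccc1)[CH:9]=[C:8]=O`, and the Z-alkene path is written `CC(=O)O[C@@H:1]1[C:8](=O)[CH:9]=[C:4]1c1ccccc1>>CC(=O)O/[CH:1]=[C:4](\c1ccccc1)[CH:9]=[C:8]=O`.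

A sceptic has to ask several things of this fork. How far has the breaking bond come at each transition state? How high does each path reach? Does anything in the bond changes or in the products tell the two apart?

Progress needs a yardstick, and here bond orders are Wiberg bond orders in the IAO basis, at B3LYP-D3(BJ)/def2-SVP. Following the E-alkene path, the calculation finds that C8-C1 stands at 59% of its change in bond order at the E-alkene transition state. On the other path, C8-C1 stands at 58% of its change in bond order at the Z-alkene transition state.

That is progress along a bond. How high is each saddle point? Before any height can be named, the terms must be fixed: energies are given in electronic energy at ωB97M-V/def2-TZVP//B3LYP-D3(BJ)/def2-SVP in the gas phase, unless something else is named, and a barrier is counted from the reactant at its lowest located minimum. Set side by side in the calculation, from the E-alkene path to the Z-alkene path the barrier in electronic energy above the reactant at its lowest located minimum at ωB97M-V/def2-TZVP//B3LYP-D3(BJ)/def2-SVP in the gas phase goes down by 10.1 kcal/mol, from 37.0 kcal/mol to 26.9 kcal/mol. As the verdict on these two, the Z-alkene path is favoured over the E-alkene path, of the paths computed.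

Where, then, does the gap show in the bond being broken? Looking at C8-C1 across the pair, the share of its change in bond order that C8-C1 has made at the E-alkene transition state, 59%, and that at the Z-alkene transition state, 58%, are about the same. And where on each path does the saddle point stand? Here the transition state is central in both paths.

Are the two products alike in energy? That is a separate question from the height of the barriers, and the relaxed molecules answer it: the reaction energy in electronic energy between the separate, relaxed molecules of the two sides at ωB97M-V/def2-TZVP//B3LYP-D3(BJ)/def2-SVP in the gas phase on the E-alkene path, 0.6 kcal/mol, is lower than that on the Z-alkene path, 3.1 kcal/mol.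

Last, a careful reader asks how far the gap hangs on the method, and the barrier in electronic energy above the reactant at its lowest located minimum at B3LYP-D3(BJ)/def2-SVP in the gas phase on the Z-alkene path, 23.6 kcal/mol, is lower than that on the E-alkene path, 33.8 kcal/mol.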